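`N#CC[N:8]=[N+:3]=[N-:5].c1coc([C:1]#[CH:4])n1`

Bonds to make: N8-C4 and N5-C1, in `N#CC[N:8]=[N+:3]=[N-:5].c1coc([C:1]#[CH:4])n1>>N#CC[n:8]1[n:3][n:5][c:1](-c2ncco2)[cH:4]1`. As drawn, from left to right, this step is a 1,3-dipolar cycloaddition of an azide to an alkyne. Reading the drawing atom by atom. The azide is the chain N8, N3, N5, with the formal plus on N3 and the formal minus on N5. N8 also carries the methylene, and that methylene carries the cyano group. The alkyne is C1 and C4. C4 is the terminal carbon and keeps its hydrogen; C1 carries the other ring, a five-membered ring with one oxygen and one nitrogen, attached through the carbon between those two heteroatoms. So N8 has to bond to the terminal carbon C4, and N5 has to bond to the substituted carbon C1. Two bonds form and none is drawn as breaking. The connections N8-N3, N3-N5 and C4-C1 stay in place, inside a new five-membered ring made of N8, N3, N5, C1 and C4. Neighbour count: N8 goes from two to three, N5 from one to two, C4 from two to three, C1 from two to three. On the product side the drawing shows no formal charges, with the cyano-bearing methylene still on N8. C1 is bonded to N5 and still holds the other ring.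

Two conventions for these notes. On energies, unless something else is named, barriers are counted from the complex of the two partners and given in electronic energy, in the gas phase, at B3LYP-D3(BJ)/def2-SVP. On bonds, bond orders are Wiberg bond orders in the IAO basis and charges are IAO charges.

On the climb, look at the gap between N8 and C4 and the gap between N5 and C1. 24% of the way along the stretch of the path in which the bonds change, the electronic energy at B3LYP-D3(BJ)/def2-SVP in the gas phase lies 22.5 kcal/mol above the complex of the two partners; N8-C4 measures 2.22 Å (bond order 0.21), N5-C1 measures 2.36 Å (0.18).

How high does the path go at its top? The calculation has a 23.1 kcal/mol barrier above the complex of the two partners, in electronic energy at B3LYP-D3(BJ)/def2-SVP in the gas phase, next to a 26.0 kcal/mol barrier above the complex of the two partners, in electronic energy at ωB97M-V/def2-TZVP//B3LYP-D3(BJ)/def2-SVP in the gas phase. Where on the path does that top lie? The transition state is reached at 31% of the stretch of the path in which the bonds change. Early or late? Early or late is judged here by the bond orders: on average the two forming bonds have come 21% of their way at the transition state (early under 40%, late over 60%), which makes it early; the place on the way, in per cent of the stretch, is a second measure. On the profile as a whole, the path has a single stage.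

Now the far side of the top, and again the atom pairs N8 with C4 and N5 with C1. 75% of the way along the stretch of the path in which the bonds change, the electronic energy at B3LYP-D3(BJ)/def2-SVP in the gas phase lies 12.1 kcal/mol below the complex of the two partners; N8-C4 measures 1.66 Å (bond order 0.94), N5-C1 measures 1.72 Å (0.91). From the point at 75% of that stretch the energy has 55.4 kcal/mol yet to fall to the minimum at the product end of the path. For the step as a whole, the calculation gives a reaction energy of -67.5 kcal/mol between the minima at the two ends of the path, in electronic energy at B3LYP-D3(BJ)/def2-SVP in the gas phase.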